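What has to happen to the bonds in `CC(=O)[C:5](C)=[N+:3]=[N-:9].[CH:8]#[CH:4]>>CC(=O)[C@@:5]1(C)[N:3]=[N:9][CH:4]=[CH:8]1`, and how far does the barrier of this step depend on the kind of calculation behind it?

As drawn, from left to right, this step is a 1,3-dipolar cycloaddition of a diazo compound to an alkyne.

Two new bonds have to be made, C5-C8 and N9-C4, and no bond breaks outright. Of the bonds already present, C5-N3 drops to a single bond and C8-C4 drops to a double bond.

Now look at each molecule. In the diazo compound, C5 carries a methyl group and an acetyl group and is doubly bonded to N3. N3 bears a formal positive charge, and the terminal atom N9 bears a formal negative charge. The chain of C5, N3 and N9 is where the new bonds attach; the methyl and acetyl groups stay as drawn. The partner is ethyne, in which C8 and C4 are joined by a triple bond. Each of these carbons bears one hydrogen and no other substituent, so the two ends are alike as drawn. The labels keep them apart: C8 is the carbon that meets C5, and C4 is the carbon that meets N9.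

The product has a new ring of five atoms, running C5, N3, N9, C4, C8, and it carries no formal charges. C5 now bears four single bonds, to the methyl group, the acetyl group, N3 and C8, and it is a stereocentre, drawn with one configuration. C4 and C8 each still bear their hydrogen.

Geometries from B3LYP-D3(BJ)/def2-SVP; on them electronic energies in the gas phase, barriers from the separated molecules.

Between B3LYP/def2-SVP and B3LYP-D3(BJ)/def2-SVP this step's barrier moves by -6.1 kcal/mol: from 18.9 kcal/mol to 12.8 kcal/mol.

In its class, 226 steps computed alike, the same change comes to -7.9 kcal/mol in the median and to between -9.7 kcal/mol and -6.2 kcal/mol in eight of ten: this step lies over the upper end of that span.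

The barrier at B3LYP/def2-SVP with the class's median added came within 1.8 kcal/mol of the barrier at B3LYP-D3(BJ)/def2-SVP in eight of ten or more of these steps: allow for as much on a next step of the class.

Tried on this step: 11.0 kcal/mol expected, 12.8 kcal/mol found at B3LYP-D3(BJ)/def2-SVP: off by 1.8 kcal/mol, inside the allowance.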